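The forecaster's first thought on seeing `c12n(cn[c:3]1[Cl:8])C(N[C@@H](C(OC)=O)C2)=O.c1cc(F)cc[c:1]1[O-:9]>>[c:1]1(ccc(cc1)F)[O:9][c:3]1c2C[C@@H](NC(n2cn1)=O)C(=O)OC.[Cl-:8]` concerned the ring around C3. The drawing shows an attack by an anion on an aromatic carbon that carries a halogen. The forecaster judged that ring only moderately suited to this attack. It reasoned that an imidazole would normally resist the addition of an anion. The forecaster argued that two features should help. The ring nitrogen next to C3 could carry negative charge, and the carbonyl on the other ring nitrogen should draw density away. The ester group was thought to contribute little.

What of the attacking partner? The forecaster pictured the 4-fluorophenoxide as a delocalized and fairly soft nucleophile tempered by its fluorine. It reasoned that the two partners should bind strongly to each other. Part of that binding would have to be given up for the attack, and that loss should add to the barrier. The forecaster judged all this and named one figure for the barrier.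

What about the two bonds at C3? The forecaster reasoned that a poor acceptor ring should demand considerable bond formation between C3 and O9 at the saddle point. That bond should remain well longer than in the product. It expected C3-Cl8 to be stretched, with chloride departure coupled to the attack.

Both geometries and energies come from a neural network potential named OrbMol v2. Throughout, barriers count from the partners' complex, as gas-phase electronic energy.

How high is the step, then? The calculation yields a 35.9 kcal/mol barrier. The blind guess of 27.0 kcal/mol for the barrier came out 8.9 kcal/mol too low. What energy separates the two sides? This step has a reaction energy that comes to -22.2 kcal/mol between the path's two minima, the products lying together as one complex. One conformer and arrangement of the partners was followed, and a lower one is not ruled out.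

Any judgement of the bonds needs its terms fixed: charges and Wiberg bond orders stem from GFN2-xTB. Has charge moved between the partners at all? The 4-fluorophenoxide has given up electron density at the transition state, and the substrate has taken up electron density at the transition state. What has happened to the tie between the oxygen and its own ring? The saddle point carries C1-O9 with a bond order of 1.21 at the saddle point.

How much of the bond to chlorine remains there? The computed structure has C3-Cl8 with a bond order of 0.82. How stretched is it? Side by side, the two pictures give C3-Cl8 of length 1.72 Å at the reactant end and C3-Cl8 at 1.83 Å at the saddle point. The guess of 2.12 Å for C3-Cl8 came out 0.29 Å too long.

That leaves the new bond, and the same two questions apply. In the calculation, the transition state has C3-O9 with a bond order of 0.55. Its length needs the product beside it: here stand C3-O9 at 1.37 Å at the product end of the path and C3-O9 at 1.72 Å at the saddle point. The guess of 1.85 Å for C3-O9 ended up 0.13 Å too long. The potential imitates ωB97M-V/def2-TZVPD. The energy of the saddle point was lowered by three tenths of a kcal/mol, to match DFT on like steps.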